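`O=c1o[cH:3][cH:6][cH:1][cH:5]1.O=C[C:7](Br)=[CH2:8]`

What do the bonds to be made, C5-C7 and C3-C8, join in `O=c1o[cH:3][cH:6][cH:1][cH:5]1.O=C[C:7](Br)=[CH2:8]>>O=C[C@@:7]1(Br)[C@H:5]2C(=O)O[C@H:3]([CH:6]=[CH:1]2)[CH2:8]1`?

The step drawn here, read from left to right, is a Diels-Alder reaction of a 2-pyrone with an alkene.

What are the two molecules on the left? `O=c1[cH:5][cH:1][cH:6][cH:3]o1` is a six-membered ring of five carbons and one oxygen, with a carbonyl group on one of the carbons bonded to that oxygen. C3 is the ring carbon bonded to the ring oxygen, C5 is the ring carbon bonded to the carbonyl carbon, and C6 and C1 lie between them; each of these four carries one hydrogen. `[CH2:8]=[C:7](Br)C=O` is the alkene: C7 bears a bromine atom and an aldehyde group, and C8 is a methylene end.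

Which atoms meet? C5-C7 ties the ring carbon beside the carbonyl carbon to the carbon with bromine. C3-C8 ties the ring carbon beside the ring oxygen to the methylene end. No bond breaks.

What happens to the double bonds? C6-C3, C5-C1 and C7-C8 are drawn double on the left, and each drops to a single bond. C1-C6 rises to a double bond.

What stands on the right? One molecule, `O=C[C@:7]1(Br)[CH2:8][C@H:3]2[CH:6]=[CH:1][C@@H:5]1C(=O)O2`, a bicyclic lactone with C3 and C5 as bridgeheads, linked by three bridges of two atoms each.

The comparison is of electronic energies in the gas phase; both levels are run on one set of geometries, from B3LYP-D3(BJ)/def2-SVP; each reaction energy is taken between the separate, relaxed molecules of the two sides.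

At B3LYP/def2-SVP this step's reaction energy is -14.4 kcal/mol; at B3LYP-D3(BJ)/def2-SVP it is -24.7 kcal/mol; the shift is -10.3 kcal/mol.

Among the 317 steps counted for this class, shifts run from -12.2 kcal/mol to -8.8 kcal/mol in eight cases of ten, with a median of -10.4 kcal/mol; this step is among those counted and lies inside that span.

For a further step in this class, the reaction energy at B3LYP-D3(BJ)/def2-SVP is estimated as the one at B3LYP/def2-SVP less 10.4 kcal/mol, allowing 1.8 kcal/mol (how far the span above reaches from its median); such a margin covers the move from one level to the other and says nothing of the error left at the second.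

This step by the rule: -14.4 kcal/mol less 10.4 kcal/mol comes to -24.8 kcal/mol; the value computed at B3LYP-D3(BJ)/def2-SVP is -24.7 kcal/mol; 0.1 kcal/mol apart, inside the margin.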